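What can be read off the structures before any energy is asked for? In `C[Si:9](C)(C)[CH2:8][C:6](C1CC1)=[O:7]` silicon Si9 carries three methyl groups and the methylene carbon C8, and C8 is joined to the carbonyl carbon C6, which bears O7 and a cyclopropyl ring. In `C[Si:9](C)(C)[CH2:8][C:6](CC#N)=[O:7]` the frame is the same, and C6 bears a cyanomethyl group in place of the ring. The step as drawn is `C[Si:9](C)(C)[CH2:8][C:6](C1CC1)=[O:7]>>C[Si:9](C)(C)[O:7][C:6](C1CC1)=[CH2:8]` for the first member and `C[Si:9](C)(C)[CH2:8][C:6](CC#N)=[O:7]>>C[Si:9](C)(C)[O:7][C:6](CC#N)=[CH2:8]` for the second. Read from these drawings, Si9-O7 forms, Si9-C8 breaks, C8-C6 rises to a double bond and C6-O7 drops to a single bond. The one change sits on C6, next to both O7 and C8, the two atoms between which silicon travels. In the cyanomethyl group a methylene stands between C6 and the cyano group.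

What should this change do to the barrier? The forecaster reasoned that the step would demand a nucleophilic O7 and a C6 able to accept some positive character. A cyclopropyl group should donate to such a centre through its bent ring bonds and should help the forming carbon-carbon double bond. The cyano group should pull electron density through the methylene and should leave O7 a poorer nucleophile. The forecaster concluded that the cyclopropyl member would have the lower barrier and expected a clear separation between the two members.

Barriers are counted from the reactant at its lowest located minimum; unless something else is named they are given in electronic energy, in the gas phase, at ωB97M-V/def2-TZVP//B3LYP-D3(BJ)/def2-SVP. The blind forecast that the cyclopropyl member would have the lower barrier holds: the barrier in electronic energy above the reactant at its lowest located minimum at ωB97M-V/def2-TZVP//B3LYP-D3(BJ)/def2-SVP in the gas phase for the cyanomethyl member, 34.0 kcal/mol, is higher than that for the cyclopropyl member, 30.6 kcal/mol. On the size of the separation, the blind forecast of 2.5 kcal/mol for the gap by which the cyclopropyl member would lie below the other, both barriers taken in electronic energy above the reactant at its lowest located minimum at ωB97M-V/def2-TZVP//B3LYP-D3(BJ)/def2-SVP in the gas phase, came out 0.9 kcal/mol too small, which counts as a hit. Read from one member to the other, the barrier in electronic energy above the reactant at its lowest located minimum at ωB97M-V/def2-TZVP//B3LYP-D3(BJ)/def2-SVP in the gas phase of the cyanomethyl member lies 3.4 kcal/mol above that of the cyclopropyl member.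

What has to be known next is what happens at each transition state. Bond orders are Wiberg bond orders in the IAO basis and charges are IAO charges, at B3LYP-D3(BJ)/def2-SVP. The varied group stands next to O7, and O7 is the atom that must take up silicon. What charge does O7 carry at that point? The charge on O7 at the transition state of the cyclopropyl member, -0.54 e, is more negative than that at the transition state of the cyanomethyl member, -0.51 e. What of the two bonds at silicon, Si9-O7 and Si9-C8? At the transition state of the cyclopropyl member, Si9-C8 and Si9-O7 are about equally far along. How evenly do the bond changes run in each member? The synchronicity at the transition state of the cyclopropyl member, 0.98, is larger than that at the transition state of the cyanomethyl member, 0.89. And how far have the reacting atoms come overall? The two members are about the same in the mean share of their change in bond order that the two forming and breaking bonds have made, the charge on Si9 and the charge on C8, all at the transition state. Where on the path does each transition state stand? The transition state is central in both members.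

Where does the step end? The reaction energy in electronic energy between the separate, relaxed molecules of the two sides at ωB97M-V/def2-TZVP//B3LYP-D3(BJ)/def2-SVP in the gas phase for the cyanomethyl member, -9.9 kcal/mol, is lower than that for the cyclopropyl member, -7.4 kcal/mol. One question remains: what do the two barriers come to at the level used for the geometries? The barrier in electronic energy above the reactant at its lowest located minimum at B3LYP-D3(BJ)/def2-SVP in the gas phase for the cyanomethyl member, 37.6 kcal/mol, is higher than that for the cyclopropyl member, 34.1 kcal/mol.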